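Bonds to break in `C[C@:8]1(c2cc(F)cc(F)c2)[CH2:5][C:9](=O)[O:6]1>>C[C:8](c1cc(F)cc(F)c1)=[O:6].O=[C:9]=[CH2:5]`: C5-C8 and O6-C9, two bonds of the ring on the left. As drawn, from left to right, this step is a [2+2] cycloreversion of a beta-lactone to a ketene and a carbonyl compound. The reactant `C[C@]1(c2cc(F)cc(F)c2)CC(=O)O1` is one molecule with a four-membered ring of three carbons and one oxygen, and the ester group lies inside that ring. The right side holds two molecules: the aryl methyl ketone `C[C:8](c1cc(F)cc(F)c1)=[O:6]` and ketene `O=[C:9]=[CH2:5]`. The ketone takes C8 and O6 from the ring, and ketene takes C5 and C9. No pair of atoms on the right is joined by a bond that is absent on the left. C8-O6 rises to a double bond, which becomes the ketone's carbonyl group. C5-C9 rises to a double bond, one of the two cumulated double bonds of ketene. C8 is the quaternary stereocentre of the reactant, bearing a methyl group and a phenyl ring with fluorine at both meta positions, and the ketone has no stereocentre. C5 is a methylene carbon with its two hydrogens, and it is the methylene end of ketene. C9 is the ester carbonyl carbon of the ring, and it is the middle carbon of ketene. O6 is the ester oxygen between C8 and C9 on the left and the carbonyl oxygen of the ketone on the right.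

The two reaction energies told here are taken between the separate, relaxed molecules of the two sides, as the product side's energy less the reactant side's; geometries, harmonic frequencies and energies are all computed at B3LYP-D3(BJ)/def2-SVP in the gas phase; the class is one in which one molecule becomes two. This step has an electronic reaction energy of 25.8 kcal/mol; with zero-point energy it stands at 21.0 kcal/mol: a correction of -4.8 kcal/mol. Every vibration keeps some energy even at absolute zero, its zero-point energy; one molecule ends as two, so some vibrations have turned into free motion, and the product side holds less zero-point energy. Over all 8,144 computed steps in which one molecule becomes two, whatever their class, none larger than 24 non-hydrogen atoms, the corrections centre on a median of -3.8 kcal/mol, with four in five between -5.0 kcal/mol and -2.4 kcal/mol; for a step whose class is not counted, that gives: electronic reaction energy less 3.8 kcal/mol, margin 1.4 kcal/mol. In this class by itself 167 steps are counted: a median correction of -5.1 kcal/mol, with four in five from -5.8 kcal/mol to -4.6 kcal/mol; this step's own correction lies inside that range. For a further step of the class: take 5.1 kcal/mol off its electronic reaction energy to obtain the one with zero-point energy; margin 0.7 kcal/mol, that range's farthest reach from its median; neither margin says how accurate a reaction energy is at this level: each measures the spread of the correction. On this step, by the count of molecules alone, 25.8 kcal/mol less 3.8 kcal/mol gives 22.0 kcal/mol, 1.0 kcal/mol from the computed 21.0 kcal/mol: inside the count's margin of 1.4 kcal/mol. Worked with the class's median, 25.8 kcal/mol less 5.1 kcal/mol comes to 20.7 kcal/mol, 0.3 kcal/mol from the computed 21.0 kcal/mol, inside the class's margin of 0.7 kcal/mol; on this step the class's rule is the closer of the two.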